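Bonds to make and break in `[CH2:7]=[S+:2][O-:3].CC(C)(C)C(=O)[CH:4]=[CH2:5]>>CC(C)(C)C(=O)[C@@H:4]1[O:3][S:2][CH2:7][CH2:5]1`: C7-C5 and O3-C4 form, C7-S2 drops to a single bond, and C5-C4 drops to a single bond. The step drawn here, read from left to right, is a 1,3-dipolar cycloaddition of a sulfine (a thiocarbonyl oxide) to an alkene. The sulfine `[CH2:7]=[S+:2][O-:3]` is a chain of three heavy atoms. C7 is a methylene carbon double-bonded to S2, S2 carries the formal plus charge and a single bond to O3, and O3 carries the formal minus charge and bonds to nothing else. S2-O3 is drawn as a single bond on both sides, so there's no drawn change to note there. The alkene is `[CH2:5]=[CH:4]C(=O)C(C)(C)C`, tert-butyl vinyl ketone. C5 is its terminal methylene carbon, with two hydrogens. C4 is the inner vinyl carbon, with one hydrogen and the ketone carbon, and that ketone carbon bears the tert-butyl group. Watch the pairing: the sulfine's carbon C7 bonds to the unsubstituted alkene carbon C5, and its oxygen O3 bonds to the acyl-bearing carbon C4. The ketone carbonyl and the tert-butyl group are drawn the same on both sides. New in the product `CC(C)(C)C(=O)[C@H:4]1[CH2:5][CH2:7][S:2][O:3]1` is a saturated five-membered ring of O3, S2, C7, C5 and C4, with both formal charges gone: S2 is a neutral ring sulfur between O3 and C7, and C4 is a stereocentre bearing O3, C5, its hydrogen and the acyl group. The saddle point in the calculation is exo, with the ketone carbonyl s-cis to the C5-C4 double bond, and its reacting atoms form a ring of five atoms. Electronic energies in the gas phase, barriers from the complex of the two partners; both levels on geometries from B3LYP-D3(BJ)/def2-SVP. The two molecules first bind to a complex that lies 11.0 kcal/mol below them at B3LYP-D3(BJ)/def2-SVP; from the separated molecules the saddle point stands at 1.8 kcal/mol: the barriers here count from the complex, where the climb starts. The depth of the complex is no sharp number here: in a double-zeta basis close partners borrow each other's basis functions, and that lowers both the complex and the transition state by a few kcal/mol against the separated molecules. +8.1 kcal/mol: by so much this step's barrier moves from B3LYP-D3(BJ)/def2-SVP, 12.8 kcal/mol, to ωB97M-V/def2-TZVP, 20.9 kcal/mol. That move has a median of +8.0 kcal/mol in its class (450 steps computed alike) and runs from +7.0 kcal/mol to +8.9 kcal/mol in eight of ten: this step lies inside that span. Add the class's median to a barrier at B3LYP-D3(BJ)/def2-SVP: in eight of ten or more of these steps the sum lay within 1.0 kcal/mol of the barrier at ωB97M-V/def2-TZVP; on a next step of the class allow for as much. This step's own sum, 20.8 kcal/mol, misses its barrier at ωB97M-V/def2-TZVP by 0.1 kcal/mol: within the allowance; without the median added the miss is 8.1 kcal/mol; this step is itself among the 450 steps counted.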